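`C[CH:3]([C:6]#[C:8]O)[OH:5]`

C3 is the carbon to look at: it carries a methyl group, the hydroxyl oxygen O5 and H3, and its fourth bond goes to C6. C6 is joined by a triple bond to C8, and C8 bears a second hydroxyl group. The reaction as drawn is `C[CH:3]([C:6]#[C:8]O)[OH:5]>>[H]/[O+]=[C-:8]\[CH:6]=[C:3](\C)[OH:5]`.

What must change? H3 leaves C3 for the neighbouring carbon C6: C6-H3 forms and C3-H3 breaks. C8-C6 drops to a single bond and C3-C6 rises to a double bond. C8 is drawn on the right with a negative formal charge, double-bonded to a positively charged oxygen that holds a hydrogen atom.

What should such a shift cost? The forecaster reasoned that it would be the reverse of a very easy collapse of a carbene to an alkyne. The forecaster expected a strongly uphill step with a late transition state close to the carbene. It thought that lone-pair donation from the hydroxyl group on C8 would pull the barrier down. The forecaster judged that a hydrogen bridging two carbons beside a partly formed carbene would be a costly geometry.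

How should the two bonds to H3 behave? The forecaster pictured H3 sliding along the carbon-carbon bond. It expected the breaking of C3-H3 and the making of C6-H3 to be coupled, with neither clearly preceding the other. It expected no intermediate plateau and a single stage through one transition state.

Now the calculation. The level is B3LYP-D3(BJ)/def2-SVP in the gas phase and the energies are given in electronic energy, unless something else is named; a barrier is counted from the minimum at the reactant end of the path. For the bonds, the bond orders are of Wiberg's kind, in the IAO basis.

Where does the transition state lie? The transition state comes at 48% of the stretch of the path in which the bonds change. The blind forecast that the transition state would be late does not hold: judged by how far the bond changes have come, the transition state is central. C6-H3 and C3-H3 are the bonds to read here: 48% into the stretch of the path in which the bonds change, the electronic energy at B3LYP-D3(BJ)/def2-SVP in the gas phase stands at 54.5 kcal/mol above the minimum at the reactant end of the path; C6-H3 is 1.31 Å long (bond order 0.44), C3-H3 is 1.46 Å long (0.40).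

How high is the barrier? The calculation gives a barrier of 54.5 kcal/mol in electronic energy above the minimum at the reactant end of the path at B3LYP-D3(BJ)/def2-SVP in the gas phase. Beside it stands a barrier of 58.1 kcal/mol in electronic energy above the minimum at the reactant end of the path at ωB97M-V/def2-TZVP//B3LYP-D3(BJ)/def2-SVP in the gas phase. The blind forecast of 58.0 kcal/mol for the barrier in electronic energy above the minimum at the reactant end of the path at B3LYP-D3(BJ)/def2-SVP in the gas phase was 3.5 kcal/mol too high.

As for the timing of the two bonds, the blind forecast that the two bonds would change together along the path is left without a verdict here. The forecast that the path would run in one stage holds: the path has a single stage.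

Next come C6-H3 and C3-H3 once more: 98% into the stretch of the path in which the bonds change, the electronic energy at B3LYP-D3(BJ)/def2-SVP in the gas phase stands at 29.6 kcal/mol above the minimum at the reactant end of the path; C6-H3 is 1.12 Å long (bond order 0.87), C3-H3 is 1.97 Å long (0.04). The point at 98% of that stretch is not the path's end: its energy stands 36.2 kcal/mol above the minimum at the product end of the path. The step has a reaction energy of -6.6 kcal/mol in electronic energy between the minima at the two ends of the path at B3LYP-D3(BJ)/def2-SVP in the gas phase. The blind forecast of a strongly uphill step with a very easy reverse does not hold at this level: between these minima the step is downhill.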